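`CS[C:4]([O:3][C@@H:5](CC(F)F)[CH2:9]C)=[S:2]>>C/[CH:9]=[CH:5]\CC(F)F.CS[C:4](=[O:3])[SH:2]`

`COC(=O)CC[C@@H:5]([CH2:9]C)[O:3][C:4](SC)=[S:2]>>COC(=O)CC/[CH:5]=[CH:9]\C.CS[C:4](=[O:3])[SH:2]`

Each of the two reactions drawn here, read from left to right, is a Chugaev elimination.

The single change between the two structures is the group on the methylene attached to C5: a difluoromethyl group in the difluoromethyl member, a (methoxycarbonyl)methyl group in the (methoxycarbonyl)methyl member. This group is bonded to no reacting atom, and the methylene lies between it and C5. Each reactant is a xanthate of a secondary alcohol. Its stereogenic carbon C5 bears one hydrogen, O3, the methylene with the changed group, and C9, the methylene of an ethyl group. O3 is bonded to the thiocarbonyl carbon C4, which also bears the double-bonded sulfur S2 and a methylthio group. In both reactions S2 takes H9 from C9, and the reacting atoms S2, C4, O3, C5, C9 and H9 form a ring of six atoms. The H9-S2 bond forms, and H9-C9 and C5-O3 break. C9-C5 rises to a double bond, O3-C4 rises to a double bond, and C4-S2 drops to a single bond. Each reaction gives a cis alkene with C5 and C9 as its alkene carbons. The second product is common to both: C4 bears the carbonyl oxygen O3, the methylthio group and a thiol group made up of S2 and the former H9.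

The two barriers have the same kind of zero: the reactant at its lowest located minimum; the kind of energy and the medium stay the same throughout: electronic energy, in the gas phase; two barriers that lie 1.0 kcal/mol or less apart count as too close to call; the geometries come from B3LYP-D3(BJ)/def2-SVP for both levels.

At B3LYP/def2-SVP, the difluoromethyl member has a barrier of 37.2 kcal/mol and the (methoxycarbonyl)methyl member one of 34.7 kcal/mol; the gap is 2.5 kcal/mol, and the lower barrier is the (methoxycarbonyl)methyl member's.

For the difluoromethyl member the barrier at B3LYP-D3(BJ)/def2-SVP is 36.9 kcal/mol, for the (methoxycarbonyl)methyl member it is 36.3 kcal/mol, a gap of 0.6 kcal/mol: too close to call.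

Set against B3LYP/def2-SVP, B3LYP-D3(BJ)/def2-SVP moves the difluoromethyl member's barrier by -0.3 kcal/mol and the (methoxycarbonyl)methyl member's by +1.6 kcal/mol; with its sign, as the (methoxycarbonyl)methyl member's barrier less the difluoromethyl member's, the gap reads -2.5 kcal/mol and then -0.6 kcal/mol: a move of 1.9 kcal/mol.

With 119 pairs of 134 reactions of this class counted, the same change of level moves a barrier by 0.6 kcal/mol in the median and a pair's gap by 1.2 kcal/mol, sizes without sign; eight of ten gaps move by 2.2 kcal/mol or less; of the 89 pairs whose gap is called at B3LYP/def2-SVP, the order at B3LYP-D3(BJ)/def2-SVP is the same in 65, the reverse in 2 and too close to call in 22; the class's count takes in this pair too.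

Should a further pair of this class come up, carry the gap over from B3LYP/def2-SVP to B3LYP-D3(BJ)/def2-SVP unchanged and allow 2.2 kcal/mol, which covers eight cases of ten; a barrier's own median move, 0.6 kcal/mol, does not exceed a gap's 1.2 kcal/mol; these numbers leave aside how near either level comes to the truth.

With 1.9 kcal/mol, the move of this pair's gap lies within the allowance of 2.2 kcal/mol; the (methoxycarbonyl)methyl member has the lower barrier at B3LYP/def2-SVP; at B3LYP-D3(BJ)/def2-SVP the two are too close to call.

How often such an estimate holds was counted on some computed cases of the class; for further cases it may hold less often.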